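The bonds to be made and broken stand in the reaction as drawn: `C/[N+:3]([CH2-:2])=[CH:9]\[C:4](C)=O.C[C:1]#[CH:5]>>C[N:3]1[CH2:2][CH:5]=[C:1](C)[C@H:9]1[C:4](C)=O`. The step drawn here, read from left to right, is a 1,3-dipolar cycloaddition of an azomethine ylide to an alkyne. C9-C1 forms and C2-C5 forms, giving two new bonds, and no bond is drawn as broken. In the ylide `[CH2-:2]/[N+:3](C)=[CH:9]/[C:4](C)=O`, the nitrogen N3 bears the formal positive charge and a methyl group. N3 is joined to the methylene end C2, which bears the formal negative charge, and by a double bond to C9. C9 carries one hydrogen and an acetyl group, whose carbonyl carbon is C4. The alkyne `[CH:5]#[C:1]C` is propyne: its triple bond joins C1, which bears a methyl group, to the terminal carbon C5, which bears one hydrogen. In the product `C[C:4](=O)[C@@H:9]1[C:1](C)=[CH:5][CH2:2][N:3]1C`, C1-C5 is a double bond within a five-membered ring of N3, C2, C5, C1 and C9. The double bond between N3 and C9 has become a single bond there, and both formal charges are gone. C9, still bearing its hydrogen and acetyl group, is a stereocentre of the product.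

The barriers told here are electronic energies, all at B3LYP-D3(BJ)/def2-SVP; a solvent model enters by single points alone, on the geometries optimised in the gas phase; the zero of every barrier is the separated molecules. For this step the calculation gives a barrier of 2.9 kcal/mol in the gas phase and of 4.5 kcal/mol in a conductor-like polarizable continuum model of toluene: the change of medium shifts the barrier by +1.6 kcal/mol. Looking at all 142 counted steps of this class, a median shift of +1.4 kcal/mol is found, and a span of +1.0 kcal/mol to +1.7 kcal/mol for eight of ten; this step belongs to those counted and lies within that span. When a further step of the class is taken up, the estimate of the barrier in the conductor-like model of toluene is the value in the gas phase plus 1.4 kcal/mol; the margin that goes with the estimate is 0.4 kcal/mol, the farthest that the span runs from its median; the margin is on the shift alone, not on how true the continuum model is. With this step's own numbers the rule reads 2.9 kcal/mol plus 1.4 kcal/mol, or 4.3 kcal/mol, and the calculation in the conductor-like model of toluene has 4.5 kcal/mol; the gap, 0.2 kcal/mol, lies inside the margin; with nothing added the gap would be 1.6 kcal/mol.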